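`CC(C)(C)[C:9]1=[C:6](c2ccco2)[C:1](=[O:8])[C:2](=[O:10])[O:4]1>>CC(C)(C)[C:9]([C:6](c1ccco1)=[C:1]=[O:8])=[O:4].[C-:2]#[O+:10]`

`CCC[C:6]1=[C:9](C(C)(C)C)[O:4][C:2](=[O:10])[C:1]1=[O:8]>>CCC[C:6]([C:9](C(C)(C)C)=[O:4])=[C:1]=[O:8].[C-:2]#[O+:10]`

The two reactions drawn here belong to one class: read from left to right, each is a loss of carbon monoxide from a furan-2,3-dione to an alpha-oxoketene.

Same in both the 2-furyl member and the propyl member: the reacting core, its atom labels and the tert-butyl group on C9. Each reactant is a five-membered ring with one ring oxygen. Going round it: O4, C2, C1, C6, C9, then back to O4. C2 carries the carbonyl oxygen O10 and C1 carries the carbonyl oxygen O8, so the two carbonyl carbons are neighbours in the ring. C6-C9 is the ring double bond.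

Two bonds break, O4-C2 and C2-C1, and no new connection between atoms forms. C2 leaves the ring with O10 still attached, and C2-O10 rises to the triple bond of carbon monoxide, one of the two products in each member. In what remains, the ring is open. O4-C9 rises to a double bond, C6-C9 drops to a single bond and C1-C6 rises to a double bond. The other product is therefore an open-chain alpha-oxoketene: a ketone carbonyl at C9, still bearing tert-butyl, joined through C6 to the ketene unit of C6, C1 and O8.

The one group that differs stands on C6: a furan ring, bound through the ring carbon next to its oxygen, in the 2-furyl member, and a straight propyl chain in the propyl member. C6 keeps the same three neighbours throughout. It is directly bonded to C1, which loses its bond to C2. The group itself stays on C6 in the alpha-oxoketene.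

The zero of both barriers is the reactant at its lowest located minimum; electronic energy and the gas phase apply to every barrier here; two barriers that lie 1.0 kcal/mol or less apart count as too close to call; each structure is the one optimised at B3LYP-D3(BJ)/def2-SVP, whatever the level of its energy.

The barriers at B3LYP-D3(BJ)/def2-SVP are 34.8 kcal/mol for the 2-furyl member and 35.5 kcal/mol for the propyl member; the gap, 0.7 kcal/mol, is too close to call.

The 2-furyl member's barrier stands at 30.3 kcal/mol and the propyl member's at 31.9 kcal/mol at B3LYP-D3(BJ)/def2-TZVP: the 2-furyl member has the lower barrier, by 1.6 kcal/mol.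

Between B3LYP-D3(BJ)/def2-SVP and B3LYP-D3(BJ)/def2-TZVP the two barriers move by -4.5 kcal/mol (the 2-furyl member) and -3.6 kcal/mol (the propyl member): the gap (the propyl member's barrier less the 2-furyl member's) goes from +0.7 kcal/mol to +1.6 kcal/mol and so moves by 0.9 kcal/mol.

Among 345 counted pairs that 238 reactions of the class form, the sizes of the moves have these medians: 3.4 kcal/mol for a barrier, 0.2 kcal/mol for a gap; for eight of ten gaps the move is 0.7 kcal/mol or less; where the gap is called at B3LYP-D3(BJ)/def2-SVP, in 196 pairs, the order holds at B3LYP-D3(BJ)/def2-TZVP in 179, turns in none and is too close to call in 17; this pair is among those counted.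

With a further pair of the class in view, the gap at B3LYP-D3(BJ)/def2-SVP stands for the gap at B3LYP-D3(BJ)/def2-TZVP, give or take 0.7 kcal/mol in eight cases of ten; a single barrier is another matter: its median move, 3.4 kcal/mol, is at least twice the gap's, 0.2 kcal/mol; these numbers are on the change of level alone, not on how true either level is.

Worked on this pair: a move of 0.9 kcal/mol, beyond the allowance of 0.7 kcal/mol; the order of the two is too close to call at B3LYP-D3(BJ)/def2-SVP and called at B3LYP-D3(BJ)/def2-TZVP, with the 2-furyl member the lower.

How often such an estimate holds was counted on some computed cases of the class; for further cases it may hold less often.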